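`C[Si](C)(C)C[C@H:1]1[CH:7]=[CH:2][CH2:3][C:6](=O)[O:4]1>>C[Si](C)(C)C/[CH:1]=[CH:7]/[CH:2]=[CH2:3].O=[C:6]=[O:4]`

`O=[C:6]1[CH2:3][CH:2]=[CH:7][C@H:1](C2CCCC2)[O:4]1>>O=[C:6]=[O:4].C1CCC(/[CH:1]=[CH:7]/[CH:2]=[CH2:3])C1`

Each of the two reactions drawn here, read from left to right, is a retro-hetero-Diels-Alder loss of carbon dioxide from a 3,6-dihydro-2-pyranone to a diene.

Both reactants share one skeleton, a six-membered cyclic ester whose ring also holds one carbon-carbon double bond. In the (trimethylsilyl)methyl member and the cyclopentyl member alike, C1 is bonded to the ring oxygen O4, O4 to the carbonyl carbon C6, C6 to the methylene carbon C3, C3 to C2, C2 through the double bond to C7, and C7 back to C1. In both reactions C3-C6 and C1-O4 break, and no bond forms between atoms that were unbonded in the reactant. C3-C2 and C7-C1 each rise to a double bond, C2-C7 drops to a single bond, and O4-C6 rises to a double bond. The one group that differs stands on C1, an atom that loses a bond. It is a (trimethylsilyl)methyl group in the (trimethylsilyl)methyl member, attached through its methylene carbon, and a cyclopentyl group in the cyclopentyl member, attached through a ring carbon. Each reaction gives carbon dioxide, made of C6 and its two oxygens, and a diene, the chain C1, C7, C2, C3, with a methylene end at C3 and the group still on C1.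

Both members' barriers are counted from the reactant at its lowest located minimum; the kind of energy and the medium stay the same throughout: electronic energy, in the gas phase; no lower barrier is named where the two lie within 1.0 kcal/mol; the energies at both levels rest on the geometries optimised at B3LYP-D3(BJ)/def2-SVP. At B3LYP-D3(BJ)/def2-SVP one finds a barrier of 30.0 kcal/mol for the (trimethylsilyl)methyl member and of 36.9 kcal/mol for the cyclopentyl member; the gap is 6.9 kcal/mol, and the lower barrier is the (trimethylsilyl)methyl member's. At ωB97M-V/def2-TZVP the barrier is 36.0 kcal/mol for the (trimethylsilyl)methyl member and 42.5 kcal/mol for the cyclopentyl member: the (trimethylsilyl)methyl member has the lower one, by 6.5 kcal/mol. The barriers move by +6.0 kcal/mol for the (trimethylsilyl)methyl member and by +5.6 kcal/mol for the cyclopentyl member between B3LYP-D3(BJ)/def2-SVP and ωB97M-V/def2-TZVP; the gap, the cyclopentyl member's barrier less the (trimethylsilyl)methyl member's, goes from +6.9 kcal/mol to +6.5 kcal/mol: a move of 0.4 kcal/mol. Taking the counted pairs of the class together, 387 pairs of 306 reactions, a gap moves by 0.6 kcal/mol in the median where a barrier moves by 5.7 kcal/mol (sizes alone), and by 1.3 kcal/mol or less in eight pairs of ten; 267 of the pairs have a gap that is called at B3LYP-D3(BJ)/def2-SVP: at ωB97M-V/def2-TZVP the order is kept in 226 of these, turned round in none and too close to call in 41; this pair is one of those counted. When a further pair of the class is taken up, the gap at ωB97M-V/def2-TZVP is usually found within 1.3 kcal/mol of the gap at B3LYP-D3(BJ)/def2-SVP; against a gap's 0.6 kcal/mol, a barrier's own median move is 5.7 kcal/mol: twice as much or more; what is counted is how the change of level carries through a pair, not the error of either level. Worked on this pair: a move of 0.4 kcal/mol, within the 1.3 kcal/mol that eight of ten keep; and the order stands: the lower barrier is the (trimethylsilyl)methyl member's at B3LYP-D3(BJ)/def2-SVP and at ωB97M-V/def2-TZVP.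

How often such an estimate holds was counted on some computed cases of the class; for further cases it may hold less often.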